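Let us begin at the reactant end of the path, where no bond has started to change. You are looking at this step: `C[C@@H:2]1[CH:9]=[C:6](Cl)[O:8]1>>C/[CH:2]=[CH:9]/[C:6](Cl)=[O:8]`. The step drawn here, read from left to right, is a four-electron ring opening of a 2H-oxete.

Take the left side atom by atom. You have a four-membered ring made of C2, C9, C6 and O8. C2 carries the methyl group and one hydrogen, C9 carries one hydrogen, and C6 carries the chlorine. Inside the ring, C9 and C6 share the double bond, and O8 joins C6 to C2 through two single bonds. Now read the right side. The ring is gone and you have an open chain: the methyl group on C2, a double bond between C2 and C9, then C6 with its chlorine and a double bond to O8.

Compare the two sides and you can list the changes yourself. O8-C2 breaks. O8-C6 rises to a double bond. C9-C2 rises to a double bond. C6-C9 drops to a single bond. So one ring bond is lost outright, and the other three change their order.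

Before we walk along the path, two conventions. For every energy that comes next, barriers are counted from the minimum at the reactant end of the path; unless something else is named they are given in electronic energy, in the gas phase, at B3LYP-D3(BJ)/def2-SVP. As for the bonds, the bond orders are of Wiberg's kind, in the IAO basis.

Now follow the path from the ring toward the chain, and keep your eye on O8-C2, the bond that breaks. How many stages does the path have? The path has a single stage. Where does the transition state lie? The transition state lies at 54% of the stretch of the path in which the bonds change. Look at O8-C2 at that spot. 54% into the stretch of the path in which the bonds change, the electronic energy at B3LYP-D3(BJ)/def2-SVP in the gas phase stands at 19.4 kcal/mol above the minimum at the reactant end of the path; O8-C2 is 1.98 Å long (bond order 0.48).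

How high is the climb, then? The calculation finds a 19.4 kcal/mol barrier in electronic energy above the minimum at the reactant end of the path at B3LYP-D3(BJ)/def2-SVP in the gas phase. Beside it stands a 22.3 kcal/mol barrier in electronic energy above the minimum at the reactant end of the path at ωB97M-V/def2-TZVP//B3LYP-D3(BJ)/def2-SVP in the gas phase.

What kind of transition state is this, judged by its bonds? Judged by how far the bond changes have come, the transition state is central. Where does O8-C2 reach its midpoint? O8-C2 is half changed at 56% of the stretch of the path in which the bonds change.

Then look at O8-C2 once again, on the product side of the transition state. 97% into the stretch of the path in which the bonds change, the electronic energy at B3LYP-D3(BJ)/def2-SVP in the gas phase stands at 6.4 kcal/mol above the minimum at the reactant end of the path; O8-C2 is 2.25 Å long (bond order 0.11). Mind you, at 97% of that stretch the path is not yet at its end: the energy there lies 45.3 kcal/mol above the minimum at the product end of the path. The calculation gives a reaction energy of -38.9 kcal/mol in electronic energy between the minima at the two ends of the path at B3LYP-D3(BJ)/def2-SVP in the gas phase.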